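What changes when the pentafluorobenzoyl group passes from one oxygen of this molecule to the other, and how high is the barrier?

Let us read the groups off the drawing: `CC[C:3](=[O:6])/[CH:4]=[C:9](/C)[O:1][C:5](=O)c1c(F)c(F)c(F)c(F)c1F>>CC/[C:3]([O:6][C:5](=O)c1c(F)c(F)c(F)c(F)c1F)=[CH:4]/[C:9](C)=[O:1]`. On the left, C3 is a ketone carbon: it carries the ethyl group and a double bond to O6. Next to it stands C4, which bears one hydrogen and a double bond to C9. C9 carries the methyl group and O1. O1 is bonded in turn to C5, the carbonyl carbon of an ester group, and C5 bears the aryl ring. That ring is six-membered and carries five fluorine atoms.

Now trace the chain O1, C9, C4, C3, O6. It has an oxygen at each end and three carbons between them. One end holds the acyl group, and the other is a carbonyl oxygen.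

On the right, C5 is bonded to O6, O1 is a ketone oxygen on C9, and the double bond of the chain lies between C3 and C4. The ethyl group stays on C3 and the methyl group stays on C9. C4 keeps its hydrogen, and C5 keeps its carbonyl oxygen and its ring. So the two ends of the chain trade roles: the ester end lies on the methyl side on the left and on the ethyl side on the right.

Count what has to happen. The acyl carbon exchanges one oxygen partner for the other, and the chain carbons rearrange their double bonds to match. No hydrogen moves, and no carbon-carbon bond forms or breaks. The height of the barrier is what the drawing leaves open, and for that we turn to the calculation.

Each number in a solvent rests on single points at the gas-phase geometries, in electronic energy at B3LYP-D3(BJ)/def2-SVP, and is set against the gas phase; the barrier is counted from the minimum at the reactant end of the path; up to 0.5 kcal/mol counts as about the same. In the calculation, the passage of C5 from O1 to O6 has a barrier of 12.9 kcal/mol in the gas phase. For acetonitrile, the conductor-like model lowers the barrier by 0.4 kcal/mol; SMD lowers it by 0.5 kcal/mol: both count as about the same as in the gas phase. For toluene, the conductor-like model lowers the barrier by 0.2 kcal/mol; SMD lowers it by 0.3 kcal/mol: both count as about the same as in the gas phase. In the conductor-like model the barrier comes out about the same in acetonitrile and in toluene: 0.2 kcal/mol apart. By charge is meant the IAO charge.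

As drawn, the labelled atoms are the ester oxygen O1, the acyl carbon C5, the ketone oxygen O6 and the chain carbons C3, C4 and C9; at them O6-C5 forms, O1-C5 breaks, C3-C4 rises to a double bond, C9-O1 rises to a double bond, O6-C3 drops to a single bond and C4-C9 drops to a single bond.

Signs aside, the labelled atoms bear about as much charge at the transition state as at the reactant end of the path. Take 100 steps computed alike whose labelled atoms bear about as much charge, signs aside, at the transition state: acetonitrile in the conductor-like model lowers the barrier in 47 of them, leaves it about the same in 35 and raises it in 18; this step is among the 35 with about the same barrier; in SMD acetonitrile leaves this step's barrier about the same.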